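`[H]/N=[C:7](/[N:5]=[C:4](C)C)[O:2]C`

C7 carries three groups as drawn: a methoxy group through O2, a nitrogen with one hydrogen through a double bond, and N5 through a single bond. N5 is doubly bonded to C4, and C4 carries two methyl groups. The reaction is `[H]/N=[C:7](/[N:5]=[C:4](C)C)[O:2]C>>C[O:2][C:4](C)(C)[N:5]=[C:7]=N`. A class here gathers steps in which the same bonds change; in this step a carbon-oxygen bond forms, a carbon-oxygen bond breaks, a carbon-nitrogen single bond becomes a double bond and a carbon-nitrogen double bond becomes a single bond; its fellow members are steps that start from one molecule, from a public data set, recomputed here. The sorting looks at the changing bonds and at which of them share an atom, at nothing beyond in the molecule; the members hold up to 9 non-hydrogen atoms.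

What is the reactant? It is a single open-chain molecule with two carbon-nitrogen double bonds, one on each side of the single bond C7-N5.

Where does the new bond to oxygen lie? C4-O2 forms, and it joins two atoms that are three bonds apart along the chain O2, C7, N5, C4. In the same step C7-O2 breaks.

What happens to the bonds at N5? C4-N5 drops to a single bond. C7-N5 rises to a double bond.

What is new in the product? C4 is a saturated carbon with the methoxy group on it. C7, now free of oxygen, bears two double bonds, one to N5 and one to the terminal nitrogen: the product is a carbodiimide.

How do the reacting atoms stand at the saddle point? O2, C4, N5 and C7 form a ring of four atoms.

One level throughout, B3LYP-D3(BJ)/def2-SVP, gas phase, geometries and harmonic frequencies included; in this class one molecule passes through the saddle point; each barrier is taken from the minimum at the reactant end of the path. A barrier with zero-point energy is the electronic barrier plus the change in the energy that vibrations retain at absolute zero. This step's barrier is 48.6 kcal/mol in electronic energy and 46.1 kcal/mol with zero-point energy: a correction of -2.5 kcal/mol. 66 of this class's steps give a median correction of -2.2 kcal/mol; their middle four fifths span -2.8 kcal/mol to -1.3 kcal/mol; the step told here lies inside that range. With only the electronic barrier of a further step in hand: take off 2.2 kcal/mol, keep 0.9 kcal/mol as margin; at least four of five counted steps lay inside. The rule's answer for this step is 46.4 kcal/mol, the calculated barrier 46.1 kcal/mol; they part by 0.3 kcal/mol: inside the margin.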